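`COc1cccc([CH2:5][CH2:2][S@+:9](C)[CH2-:6])c1`

Start with the groups around the reacting atoms. C5 carries the aryl ring with its methoxy group, and it also carries H5. Its neighbour C2 is a methylene carbon bonded to S9. That sulfur bears a formal positive charge, a methyl group and C6, which bears a formal negative charge. Here is the reaction as drawn: `COc1cccc([CH2:5][CH2:2][S@+:9](C)[CH2-:6])c1>>C[S:9][CH3:6].COc1cccc([CH:5]=[CH2:2])c1`.

What has to change? H5-C6 forms, while H5-C5 and C2-S9 break, and C5-C2 rises to a double bond. The step drawn here, read from left to right, is an alpha',beta elimination of a free sulfonium ylide over five centres, the ylide carbon taking the beta hydrogen, giving an alkene and a sulfide.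

What could you say from the structures alone? The forecaster reasoned that relief of the ylide's charge separation should make the step run downhill in the gas phase. Both products would be neutral closed-shell molecules. The forecaster argued that the conjugated alkene and the new carbon-hydrogen bond on C6 should compensate for the two bonds that break. For the barrier, the ylide carbon would have to bend toward the benzylic hydrogen as the carbon-sulfur bond stretches. The forecaster judged the ylide carbon to be only moderately basic.

So how high is the climb? The level is ωB97M-V/def2-TZVP//B3LYP-D3(BJ)/def2-SVP in the gas phase and the energies are given in electronic energy, unless something else is named; a barrier is counted from the reactant at its lowest located minimum. The calculation gives a barrier of 16.8 kcal/mol in electronic energy above the reactant at its lowest located minimum at ωB97M-V/def2-TZVP//B3LYP-D3(BJ)/def2-SVP in the gas phase. The blind forecast of 21.0 kcal/mol for the barrier in electronic energy above the reactant at its lowest located minimum at ωB97M-V/def2-TZVP//B3LYP-D3(BJ)/def2-SVP in the gas phase lies 4.2 kcal/mol over the calculated value.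

Now walk through the kinds of energy. Put in zero-point energy and you arrive at a barrier of 14.3 kcal/mol in electronic energy with zero-point energy above the reactant at its lowest located minimum at ωB97M-V/def2-TZVP//B3LYP-D3(BJ)/def2-SVP in the gas phase. In enthalpy you find a barrier of 14.0 kcal/mol in enthalpy above the reactant at its lowest located minimum at ωB97M-V/def2-TZVP//B3LYP-D3(BJ)/def2-SVP in the gas phase. Free energy then gives a barrier of 14.5 kcal/mol in free energy (harmonic, 1 atm) above the reactant at its lowest located minimum at ωB97M-V/def2-TZVP//B3LYP-D3(BJ)/def2-SVP in the gas phase.

What does the treatment of low modes after Grimme do? It places each vibration's entropy between that of a harmonic oscillator and that of a free rotor, closer to the rotor the softer the vibration. With that treatment you get a barrier of 14.5 kcal/mol in free energy (low modes after Grimme, 1 atm) above the reactant at its lowest located minimum at ωB97M-V/def2-TZVP//B3LYP-D3(BJ)/def2-SVP in the gas phase. Change the standard state, and the harmonic treatment gives a barrier of 14.5 kcal/mol in free energy (harmonic, 1 M) above the reactant at its lowest located minimum at ωB97M-V/def2-TZVP//B3LYP-D3(BJ)/def2-SVP in the gas phase. The treatment of low modes at that standard state gives a barrier of 14.5 kcal/mol in free energy (low modes after Grimme, 1 M) above the reactant at its lowest located minimum at ωB97M-V/def2-TZVP//B3LYP-D3(BJ)/def2-SVP in the gas phase.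

From where do you count? The minimum at the reactant end of the path is a starting point of its own, and from it you have a barrier of 15.6 kcal/mol in electronic energy above the minimum at the reactant end of the path at ωB97M-V/def2-TZVP//B3LYP-D3(BJ)/def2-SVP in the gas phase.

Where does the step lead? The path has a reaction energy of -35.0 kcal/mol in electronic energy between the minima at the two ends of the path at ωB97M-V/def2-TZVP//B3LYP-D3(BJ)/def2-SVP in the gas phase. The path also has a reaction energy of -41.0 kcal/mol in electronic energy between the minima at the two ends of the path at B3LYP-D3(BJ)/def2-SVP in the gas phase. The step has a reaction energy of -29.3 kcal/mol in electronic energy between the separate, relaxed molecules of the two sides at ωB97M-V/def2-TZVP//B3LYP-D3(BJ)/def2-SVP in the gas phase. The blind forecast of -30.0 kcal/mol for the reaction energy in electronic energy between the separate, relaxed molecules of the two sides at ωB97M-V/def2-TZVP//B3LYP-D3(BJ)/def2-SVP in the gas phase lies 0.7 kcal/mol under the calculated value and counts as a hit.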